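At the reactant end of the path, before any bond has started to change, two molecules are present, and the labels on their atoms carry through to the product: `Cl[C:6]#[N+:4][N-:1]c1ccccc1.CN(C)[C:9]#[N:7]>>CN(C)[c:9]1[n:1](-c2ccccc2)[n:4][c:6](Cl)[n:7]1`. As drawn, from left to right, this step is a 1,3-dipolar cycloaddition of a nitrile imine to a nitrile.

What does the nitrile imine bring? In `Cl[C:6]#[N+:4][N-:1]c1ccccc1` the reacting atoms form a chain of three: C6, N4 and N1. C6 bears a chlorine atom and is drawn with a triple bond to N4. N4 carries the formal positive charge and has no further group. N1 carries the formal negative charge, is joined to N4 by a single bond, and bears a phenyl ring.

What does the nitrile bring? In `CN(C)[C:9]#[N:7]` the reacting atoms are C9 and N7, drawn with a triple bond between them. C9 bears a dimethylamino group, attached through its nitrogen, and that nitrogen holds two methyl groups. N7 is the terminal atom and bears no group.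

Which bonds form? Two do, one at each end of the chain. C6-N7 forms between the carbon that bears chlorine and the terminal nitrogen of the nitrile. N1-C9 forms between the nitrogen that bears the phenyl ring and the carbon that bears the dimethylamino group. No bond breaks, and each of the four heavy atoms at those two new bonds stays attached to its old partner.

What becomes of the bonds already there? C6-N4 and N7-C9 are both drawn triple in the reactants; in the product both are ring bonds, and the drawing holds no triple bond. N4-N1 joins the same two nitrogens on both sides of the reaction, as a bond of the chain and then as a ring bond. The formal charges of N4 and N1 are absent from the drawn product.

What does the product carry, and where? In `CN(C)[c:9]1[n:7][c:6](Cl)[n:4][n:1]1-c1ccccc1` the ring runs C9, N1, N4, C6, N7 and back to C9. The dimethylamino group on C9 and the phenyl ring on N1 therefore sit on neighbouring ring atoms, chlorine sits on C6 between N4 and N7, and N4 and N7 bear no group.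

What lies between the two ends? At the saddle point the reacting atoms form a ring of five atoms: C6, N7, C9, N1 and N4. Where on the path does that saddle point lie, and where does this step stand among its class?

A bond's progress is the share made of its change in Wiberg bond order from end to end of the path; the energies, electronic, in the gas phase, at B3LYP-D3(BJ)/def2-SVP, count from the complex of the two partners. The barrier comes to 10.8 kcal/mol, the reaction energy to -76.8 kcal/mol. At the saddle point C6-N7 measures 2.00 Å (bond order 0.33) and N1-C9 measures 2.69 Å (bond order 0.08).

The 47 steps of its class, computed alike, have a median of 17% for how far the two forming bonds have come at the saddle point, and eight of ten lie between 15% and 18%; here it is 16% on the mean: this step lies at the lower edge of that span, within a point of its end. Halved at the median of their reaction energies, -78.0 kcal/mol, these steps show a median of 17% at the saddle points of the more downhill half and of 17% in the other half: within a point of each other: in this class the two halves do not part; this step is of the less downhill half. Its class beside two others computed alike, in the order of their median reaction energies; each gives that median and the median of how far the bonds have come at the saddle points: this step's class, 47 steps: -78.0 kcal/mol, 17%; a propargyl Claisen-type [3,3]-sigmatropic rearrangement to an allene, 190 steps: -24.2 kcal/mol, 38%; an electrocyclic ring opening of a cyclobutenone to a vinylketene, 701 steps: -1.1 kcal/mol, 59%. In this step's class the bonds have come within 2 points of the class's median in eight of ten or more of the steps: so much to allow for on a next step of the class.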